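Start with the groups around the reacting atoms in `COC(=O)[C:8]([C:9](C(OC)OC)=[CH2:5])=[N+:1]=[N-:7]>>COC(=O)[C:8]1=[C:9](C(OC)OC)[CH2:5][N:7]=[N:1]1`. The step drawn here, read from left to right, is a 1,5-electrocyclisation of a vinyldiazo compound to a 3H-pyrazole. The starting material is an open chain. C8 carries the methyl ester and the diazo unit, with N1 bonded directly to C8 and N7 as the terminal nitrogen. As drawn, N1 bears the formal positive charge and N7 the formal negative charge. C8 is joined by a single bond to C9, which bears the dimethoxymethyl group, an acetal carbon with two methoxy groups on it. C9 is double-bonded to C5, a methylene end with two hydrogens. In the step, C5-N7 forms, linking the methylene end to the terminal nitrogen. C5-C9 and C8-N1 each drop to a single bond, and C9-C8 rises to a double bond. The new ring in the product has five members: C8, C9, C5, N7 and N1. C5 is now a ring methylene bonded to N7, N7 is double-bonded to N1, N1 is bonded to the ester-bearing C8, and the formal charges are gone. Counted from the reactant at its lowest located minimum: electronic energies, gas phase, geometries from B3LYP-D3(BJ)/def2-SVP throughout. From B3LYP/def2-SVP to B3LYP-D3(BJ)/def2-SVP this step's barrier goes from 30.5 kcal/mol to 29.9 kcal/mol: by -0.6 kcal/mol. For that change the class's median is -0.3 kcal/mol over 65 steps computed alike; eight of ten lie between -0.7 kcal/mol and -0.1 kcal/mol; this step lies inside that span. In the median the class hardly moves, by -0.3 kcal/mol: what matters is the allowance; for a next step computed alike expect the barrier at B3LYP-D3(BJ)/def2-SVP within 0.4 kcal/mol of its barrier at B3LYP/def2-SVP plus the class's median: it held in eight of ten or more of these steps. Two distances for this step: 0.6 kcal/mol between its barriers at B3LYP/def2-SVP and at B3LYP-D3(BJ)/def2-SVP as they stand, 0.3 kcal/mol once the median is added (30.2 kcal/mol): the latter is within the allowance. This step is itself among the 65 steps counted.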